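Which groups sit on the reacting atoms in `C[c:2]1[n:9][n:4][cH:5][n:11][n:7]1.O=[N+]([O-])/[CH:8]=[CH:6]/C1CC1>>C[C@@:2]12[N:9]=[N:4][C@@H:5]([N:11]=[N:7]1)[C@H:6](C1CC1)[C@H:8]2[N+](=O)[O-]`? In the ring, C2 bears a methyl group and C5 a hydrogen, and each of these carbons has two ring nitrogens beside it: N7 and N9 at C2, N4 and N11 at C5. In the alkene, C8 bears the nitro group and C6 the cyclopropyl group. The drawing demands two new bonds, C2-C8 and C5-C6. C8-C6 drops to a single bond, while N7-N11 and N9-N4 each rise to a double bond. As drawn, from left to right, this step is a Diels-Alder reaction of an azine with an alkene.

What could the structures alone suggest about the cost? The forecaster judged the electronic matching poor. It reasoned that the ring was electron-poor and that the nitro group would drain electron density from the alkene. The forecaster thought the cyclopropyl group would donate only weakly. It expected a wider frontier orbital gap than in a well-matched case, and it expected a barrier above that of such a case. The methyl group on C2 and the nitro group on C8 were expected to come into close contact at an added cost. For the overall energy, the forecaster reasoned that trading two pi bonds for two sigma bonds should release energy. It thought the lost ring stabilisation and the tight bicyclic frame would pay part of that back, and it expected a step that still ended below its start.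

What must be fixed before a barrier can be named at all? Unless the sentence names something else, read every energy as electronic energy at ωB97M-V/def2-TZVP on geometries from B3LYP-D3(BJ)/def2-SVP in the gas phase and every barrier as measured from the separated molecules. For this saddle point, the calculation arrives at a 17.5 kcal/mol barrier above the separated molecules, in electronic energy at ωB97M-V/def2-TZVP//B3LYP-D3(BJ)/def2-SVP in the gas phase. The blind forecast of 25.0 kcal/mol for the barrier in electronic energy above the separated molecules at ωB97M-V/def2-TZVP//B3LYP-D3(BJ)/def2-SVP in the gas phase came out 7.5 kcal/mol too high.

Is that the only number worth quoting? Each kind of energy has to be tested in turn. The zero-point correction brings a 19.0 kcal/mol barrier above the separated molecules, in electronic energy with zero-point energy at ωB97M-V/def2-TZVP//B3LYP-D3(BJ)/def2-SVP in the gas phase. Next in line stands an 18.0 kcal/mol barrier above the separated molecules, in enthalpy at ωB97M-V/def2-TZVP//B3LYP-D3(BJ)/def2-SVP in the gas phase. Going from electronic energy to enthalpy at B3LYP-D3(BJ)/def2-SVP in the gas phase moves the barrier, counted from the separated molecules, by 0.5 kcal/mol: the two values count as about the same. The picture alters with a 34.7 kcal/mol barrier above the separated molecules, in free energy (harmonic, 1 atm) at ωB97M-V/def2-TZVP//B3LYP-D3(BJ)/def2-SVP in the gas phase. Going from electronic energy to free energy (harmonic, 1 atm) at B3LYP-D3(BJ)/def2-SVP in the gas phase raises the barrier, counted from the separated molecules, by 17.2 kcal/mol.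

How much of this depends on the softest vibrations? The treatment of low modes after Grimme places each vibration's entropy between that of a harmonic oscillator and that of a free rotor, the softer the vibration the closer to the rotor, while zero-point energy and enthalpy stay harmonic. That treatment gives a 34.2 kcal/mol barrier above the separated molecules, in free energy (low modes after Grimme, 1 atm) at ωB97M-V/def2-TZVP//B3LYP-D3(BJ)/def2-SVP in the gas phase.

And the standard state? A change of it leads to a 32.8 kcal/mol barrier above the separated molecules, in free energy (harmonic, 1 M) at ωB97M-V/def2-TZVP//B3LYP-D3(BJ)/def2-SVP in the gas phase. The same change within the Grimme treatment leads to a 32.3 kcal/mol barrier above the separated molecules, in free energy (low modes after Grimme, 1 M) at ωB97M-V/def2-TZVP//B3LYP-D3(BJ)/def2-SVP in the gas phase.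

Where does the step lead? The path has a reaction energy that comes to -15.2 kcal/mol between the minima at the two ends of the path, in electronic energy at ωB97M-V/def2-TZVP//B3LYP-D3(BJ)/def2-SVP in the gas phase. The calculation also holds a reaction energy that comes to -8.4 kcal/mol between the minima at the two ends of the path, in electronic energy at B3LYP-D3(BJ)/def2-SVP in the gas phase. The step shows a reaction energy that comes to -21.0 kcal/mol between the separate, relaxed molecules of the two sides, in electronic energy at ωB97M-V/def2-TZVP//B3LYP-D3(BJ)/def2-SVP in the gas phase. The blind forecast of -15.0 kcal/mol for the reaction energy in electronic energy between the separate, relaxed molecules of the two sides at ωB97M-V/def2-TZVP//B3LYP-D3(BJ)/def2-SVP in the gas phase came out 6.0 kcal/mol too high.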